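In `CS[C:5](=[S:3])[O:9][C@:8](C)(C(C)=O)[CH3:7]>>CS[C:5]([SH:3])=[O:9].CC(=O)[C:8](C)=[CH2:7]` one bond has to be made and two broken: H7-S3 forms, while H7-C7 and C8-O9 break. The step drawn here, read from left to right, is a Chugaev elimination. The reactant, `CS[C:5](=[S:3])[O:9][C:8](C)([CH3:7])C(C)=O`, has C5 at its centre. C5 carries a methylthio group, a double bond to S3 and a single bond to O9. O9 links C5 to C8, a carbon with no hydrogen on it. C8 bears four groups: O9, the methyl group C7, another methyl group and an acetyl group. The carbonyl of that acetyl group stands unchanged on both sides of the reaction as drawn. H7 is one of the three hydrogens on C7. Along the chain of bonds, the path from H7 runs through C7, C8, O9 and C5 to S3, and H7 has to pass from C7 to S3. Three further bonds change their order. C7-C8 rises to a double bond. O9-C5 rises to a double bond. C5-S3 drops to a single bond. At the saddle point the reacting atoms H7, S3, C5, O9, C8 and C7 form a ring of six atoms, and the carbonyl of the acetyl group is s-cis to the forming C7-C8 double bond. One molecule becomes two. In `CS[C:5](=[O:9])[SH:3]`, S3 now bears the former H7 and C5 keeps its methylthio group. In `[CH2:7]=[C:8](C)C(C)=O`, C7 is a methylene end and C8 bears the remaining methyl group and the acetyl group. Counted from the reactant at its lowest located minimum: electronic energies, gas phase, geometries from B3LYP-D3(BJ)/def2-SVP throughout. This step's barrier is 39.4 kcal/mol at M06-2X/def2-TZVP and 37.7 kcal/mol at ωB97M-V/def2-TZVP: it moves by -1.7 kcal/mol. The 94 steps of its class computed alike show -1.6 kcal/mol in the median for that change, eight of ten between -2.0 kcal/mol and -1.1 kcal/mol: this step lies inside that span. A next step of this class computed alike: its barrier at M06-2X/def2-TZVP plus the class's median, give or take 0.5 kcal/mol, is what to expect at ωB97M-V/def2-TZVP: it held in eight of ten or more of these steps. For this step the sum is 37.8 kcal/mol and the barrier at ωB97M-V/def2-TZVP 37.7 kcal/mol: 0.1 kcal/mol apart, within the allowance; with nothing added the two barriers lie 1.7 kcal/mol apart; this step is itself among the 94 steps counted.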